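`C/[C:6](O)=[C:5](/C)C[O:8][CH:2]=O`

Look at the ring of four atoms in which the bonds change at the saddle point, C6, C5, O8 and C2, and read them off the reaction as drawn: `C/[C:6](O)=[C:5](/C)C[O:8][CH:2]=O>>C[C@:6](O)([CH:2]=O)[C@@:5]1(C)C[O:8]1`. What changes in this step is this: a carbon-carbon bond forms, a carbon-oxygen bond forms, a carbon-oxygen bond breaks and a carbon-carbon double bond becomes a single bond; the class of this step holds steps that start from one molecule, taken from a public data set and computed anew, that share one pattern of such changes with it. For the class it counts which bonds change and which of them share an atom, nothing else in the molecule; no member has more than 10 non-hydrogen atoms. What, then, is the starting molecule, `C/[C:6](O)=[C:5](/C)C[O:8][CH:2]=O`? You are looking at a formate ester: O8 joins the formyl carbon C2, which carries one hydrogen and a carbonyl oxygen, to a methylene carbon. That methylene carbon stands on C5. C5 carries a methyl group and is double-bonded to C6, and C6 carries a methyl group and a hydroxyl group, which makes it an enol carbon. Which bonds change? C2-O8 breaks, C6-C2 forms, C5-O8 forms, and C6-C5 drops to a single bond. And what is new in the product, `C[C@:6](O)([CH:2]=O)[C@@:5]1(C)C[O:8]1`? You find a three-membered ring, an epoxide, made of C5, O8 and the methylene carbon. C5 now bears O8 beside its methyl group and C6. C6 is a saturated carbon bearing methyl, hydroxyl and C2, and C2 is an aldehyde carbon. One level throughout, B3LYP-D3(BJ)/def2-SVP, gas phase, geometries and harmonic frequencies included; in this class one molecule passes through the saddle point; each barrier is taken from the minimum at the reactant end of the path. No vibration is ever at rest; what all of them keep at absolute zero is the zero-point energy, and its change enters the barrier. This step's barrier goes from 64.0 kcal/mol in electronic energy to 62.3 kcal/mol with zero-point energy: by -1.7 kcal/mol. In the 120 steps counted for this class the median correction is -2.5 kcal/mol, four in five from -3.4 kcal/mol to -1.7 kcal/mol; this step's correction lies at the upper end of that range. With only the electronic barrier of a further step in hand: take off 2.5 kcal/mol, keep 0.9 kcal/mol as margin; at least four of five counted steps lay inside. The rule's answer for this step is 61.5 kcal/mol, the calculated barrier 62.3 kcal/mol; they part by 0.8 kcal/mol: inside the margin.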